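Two bonds have to be made in `C1C[N+:3]([O-:8])=[CH:5]C1.c1ccc(C[C:6]#[CH:9])nc1>>c1ccc(C[C:6]2=[CH:9][O:8][N:3]3CCC[C@H:5]32)nc1`: C5-C6 and O8-C9. Nothing comes apart outright. C5-N3 drops to a single bond, and C6-C9 goes from triple to double. The methylene group with its nitrogen-bearing ring stays on C6.

As drawn, from left to right, this step is a 1,3-dipolar cycloaddition of a nitrone to an alkyne.

The product carries a new five-membered ring, fused to the old one. Its atoms are C5, C6, C9, O8 and N3.

This step has one saddle point, yet its height can be quoted as several numbers. How high is it on the plainest count? From which starting point is it measured? What becomes of the number when the method or the surroundings change?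

For the height, one convention has to be laid down: unless the sentence names something else, read every energy as electronic energy at ωB97M-V/def2-TZVP on geometries from B3LYP-D3(BJ)/def2-SVP in the gas phase and every barrier as measured from the separated molecules. On that count the step faces a barrier of 12.7 kcal/mol above the separated molecules, in electronic energy at ωB97M-V/def2-TZVP//B3LYP-D3(BJ)/def2-SVP in the gas phase.

Is the pair of separated molecules the only place to start from? The two partners can also lie together as a complex at the reactant end of the path, and that minimum is a starting point of its own. The same saddle point carries a barrier of 20.4 kcal/mol above the complex of the two partners, in electronic energy at ωB97M-V/def2-TZVP//B3LYP-D3(BJ)/def2-SVP in the gas phase.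

How far apart do the two zeros lie at the level of the geometries? Counted from the complex of the two partners the barrier in electronic energy at B3LYP-D3(BJ)/def2-SVP in the gas phase is 9.8 kcal/mol higher than counted from the separated molecules. The depth of the complex is no sharp number here: in a double-zeta basis close partners borrow each other's basis functions, and that lowers both the complex and the transition state by a few kcal/mol against the separated molecules.

The next question concerns the method. What happens to the height when the structures stay as they are and only the energy evaluation changes? In the calculation, the barrier in electronic energy above the separated molecules in the gas phase, always with the saddle point and the minima on both sides as optimised at B3LYP-D3(BJ)/def2-SVP, comes to 7.2 kcal/mol at B3LYP-D3(BJ)/def2-SVP, 12.3 kcal/mol at M06-2X/6-311+G(d,p), 14.6 kcal/mol at ωB97X-D/def2-TZVP and 12.7 kcal/mol at ωB97M-V/def2-TZVP.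

Two of these can also be put as shifts against the level of the geometries. With B3LYP-D3(BJ)/def2-SVP as the reference, M06-2X/6-311+G(d,p)//B3LYP-D3(BJ)/def2-SVP gives a barrier, counted from the separated molecules, that is 5.1 kcal/mol higher, in electronic energy in the gas phase. With B3LYP-D3(BJ)/def2-SVP as the reference, ωB97X-D/def2-TZVP//B3LYP-D3(BJ)/def2-SVP gives a barrier, counted from the separated molecules, that is 7.4 kcal/mol higher, in electronic energy in the gas phase.

What happens when a continuum replaces the empty surroundings? Two solvents were each treated with two models. Going from the gas phase to a conductor-like polarizable continuum model of acetonitrile at B3LYP-D3(BJ)/def2-SVP, in electronic energy, raises the barrier, counted from the separated molecules, by 4.2 kcal/mol, and going from the gas phase to the SMD (solvation model based on density) continuum model of acetonitrile at B3LYP-D3(BJ)/def2-SVP, in electronic energy, raises the barrier, counted from the separated molecules, by 4.1 kcal/mol. With the other solvent, going from the gas phase to a conductor-like polarizable continuum model of toluene at B3LYP-D3(BJ)/def2-SVP, in electronic energy, raises the barrier, counted from the separated molecules, by 2.3 kcal/mol, and going from the gas phase to the SMD (solvation model based on density) continuum model of toluene at B3LYP-D3(BJ)/def2-SVP, in electronic energy, raises the barrier, counted from the separated molecules, by 2.9 kcal/mol.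

Where does the step lead? Past the saddle point lies the fused product `C1=C(Cc2ccccn2)[C@@H]2CCCN2O1`, with both new bonds in place.

The path ends with a reaction energy of -39.8 kcal/mol between the minima at the two ends of the path, in electronic energy at B3LYP-D3(BJ)/def2-SVP in the gas phase.

The step delivers a reaction energy of -41.5 kcal/mol between the minima at the two ends of the path, in electronic energy at ωB97M-V/def2-TZVP//B3LYP-D3(BJ)/def2-SVP in the gas phase.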